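In `C[Si](C)(C)/[CH:5]=[CH:9]/[CH2:6][O:4][C:7](C(F)(F)F)=[NH:3]>>C[Si](C)(C)[C@@H:5]([CH:9]=[CH2:6])[NH:3][C:7](C(F)(F)F)=[O:4]`, the open chain of reacting atoms carries a trimethylsilyl group on C5 and a trifluoromethyl group on C7.

The step drawn here, read from left to right, is a [3,3]-sigmatropic rearrangement of an allylic imidate to an amide (the Overman type).

What does the reactant hold along that chain? C5 bears the trimethylsilyl group and one hydrogen, and a double bond joins it to C9, which bears one hydrogen. A single bond leads from C9 to C6, a methylene carbon. C6 is bonded to O4, and O4 to C7. C7 bears the trifluoromethyl group, and a double bond joins it to N3, which bears one hydrogen. The reactant holds no ring as drawn.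

Which bonds change? N3-C5 forms, joining the two ends of the chain. O4-C6 breaks, cutting the chain at its middle. C7-O4 rises to a double bond, and C6-C9 rises to a double bond. N3-C7 drops to a single bond, and C9-C5 drops to a single bond.

What is new in the product, `[CH2:6]=[CH:9][C@@H:5]([NH:3][C:7](=[O:4])C(F)(F)F)[Si](C)(C)C`? O4 is now the carbonyl oxygen of the amide on C7, and N3 keeps its hydrogen and links that amide to C5. C6 is now a methylene end, doubly bonded to C9. C5 now bears the trimethylsilyl group, one hydrogen, N3 and C9, and it is drawn as a stereocentre.

What shape do the reacting atoms take at the saddle point? There they form a ring of six atoms, a chair.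

The geometries come from B3LYP-D3(BJ)/def2-SVP; the barriers, electronic energies in the gas phase, count from the reactant at its lowest located minimum. This step's barrier is 35.6 kcal/mol at B3LYP/def2-SVP and 30.1 kcal/mol at B3LYP-D3(BJ)/def2-SVP: it moves by -5.5 kcal/mol. Its class, 85 steps computed alike, has a median of -3.4 kcal/mol for that change, with eight of ten from -5.6 kcal/mol to -2.1 kcal/mol: this step lies inside that span. What to allow for on a next step of this class computed alike: 2.2 kcal/mol around the barrier at B3LYP/def2-SVP with the class's median added, as in eight of ten or more of these steps. On this step itself 35.6 kcal/mol with the median added gives 32.2 kcal/mol, 2.1 kcal/mol from the 30.1 kcal/mol at B3LYP-D3(BJ)/def2-SVP: within that allowance; with nothing added the two barriers lie 5.5 kcal/mol apart; this step is itself among the 85 steps counted.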